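`CC[C:6]#[N+:7][CH2-:1].CS[C:2]#[CH:8]>>CC[C:6]1=[N:7][CH2:1][C:2](SC)=[CH:8]1`

`CC[C:6]#[N+:7][CH2-:1].Cl[C:2]#[CH:8]>>CC[C:6]1=[N:7][CH2:1][C:2](Cl)=[CH:8]1`

As drawn, from left to right, either reaction is a 1,3-dipolar cycloaddition of a nitrile ylide to an alkyne.

The single change between the two structures sits on the alkyne: the methylthio member carries a methylthio group on C2, joined through sulfur, and the chloro member carries a chlorine atom on that carbon. The other alkyne carbon, C8, bears a hydrogen. The nitrile ylide is the same molecule in both members: a chain of C6, N7 and C1, with an ethyl group on C6, the formal positive charge on N7, and the formal negative charge on C1, a methylene end. Two bonds form: C6-C8 and C1-C2. Nothing breaks as drawn. The triple bond C8-C2 becomes a double bond, and the triple bond between C6 and N7 becomes a double bond as well. The changed group sits directly on C2, an atom of the new bond C1-C2. Each product is a five-membered ring with one nitrogen, with the ethyl group on its carbon-nitrogen double bond and the changed group on its carbon-carbon double bond.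

Both levels use one set of geometries, optimised at B3LYP-D3(BJ)/def2-SVP; a barrier means, for both members, the height above the separated molecules; every barrier below is an electronic energy in the gas phase; which barrier is the lower is said only for gaps over 1.0 kcal/mol.

At M06-2X/def2-TZVP the barrier is 4.8 kcal/mol for the methylthio member and 7.7 kcal/mol for the chloro member, a gap of 2.9 kcal/mol with the methylthio member as the lower.

The methylthio member comes to a barrier of 4.6 kcal/mol at ωB97M-V/def2-TZVP, the chloro member to one of 7.2 kcal/mol, a gap of 2.6 kcal/mol with the methylthio member as the lower.

With the change of level the methylthio member's barrier moves by -0.2 kcal/mol and the chloro member's by -0.5 kcal/mol; with its sign, as the chloro member's barrier less the methylthio member's, the gap reads +2.9 kcal/mol and then +2.6 kcal/mol: a move of 0.3 kcal/mol.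

Among 327 counted pairs that 302 reactions of the class form, 0.4 kcal/mol is the median size of a barrier's move and 0.2 kcal/mol that of a gap's; eight of ten gaps move by 0.3 kcal/mol or less; where the gap is called at M06-2X/def2-TZVP, in 203 pairs, the order holds at ωB97M-V/def2-TZVP in 195, turns in none and is too close to call in 8; this pair is one of those counted.

When a further pair of the class is taken up, the estimate of the gap at ωB97M-V/def2-TZVP is the gap at M06-2X/def2-TZVP, to within 0.3 kcal/mol in eight cases of ten; a barrier by itself moves by 0.4 kcal/mol in the median, at least twice as far as a gap (0.2 kcal/mol); the 0.3 kcal/mol comes from the spread of the gaps' moves and says nothing of the error of either level.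

Here the gap moves by 0.3 kcal/mol, which is within the allowance of 0.3 kcal/mol; the methylthio member has the lower barrier at M06-2X/def2-TZVP and at ωB97M-V/def2-TZVP alike: the order holds.

How often such an estimate holds was counted on some computed cases of the class; for further cases it may hold less often.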